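Start at the reactant end of the path, with every bond still as drawn on the left of the scheme: `O=[C:6]1[CH2:1][C:4](c2cccc(F)c2)=[CH:5][CH2:2][O:8]1>>O=[C:6]=[O:8].Fc1cccc([C:4](=[CH2:1])[CH:5]=[CH2:2])c1`. The step drawn here, read from left to right, is a retro-hetero-Diels-Alder loss of carbon dioxide from a 3,6-dihydro-2-pyranone to a diene.

The left side is one ring of six atoms, in the order C6, C1, C4, C5, C2, O8 and back to C6. It is a cyclic ester: C6 is the carbonyl carbon, it carries an oxygen outside the ring that has no label, and O8 is the ring oxygen of the ester group. C1 is a methylene group between C6 and C4. C2 is another methylene group, between C5 and O8. C4 and C5 share the carbon-carbon double bond of the ring. C5 bears one hydrogen. C4 bears the one substituent of this molecule, a phenyl ring with a fluorine at the meta position.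

Now the changes, read straight from the two sides of the scheme. C1-C6 breaks. C2-O8 breaks. One of these two is a carbon-carbon bond and the other a carbon-oxygen bond, and they are the two single bonds that hold the ester unit in the ring. The ring opens in two places, so the six atoms part into two molecules: C6 and O8 on one side, C1, C4, C5 and C2 on the other. No pair of atoms that starts apart ends up bonded; the remaining changes are shifts of bond order between neighbours. O8-C6 rises to a double bond, and with the unlabelled oxygen on C6 that makes carbon dioxide. C1-C4 rises to a double bond. C5-C2 rises to a double bond. C4-C5 drops to a single bond.

On the right, the four carbons form an open chain. C1 and C2 are the two methylene ends of the diene, each with its two hydrogens, and C4 and C5 are its inner carbons. The aryl ring stays on C4, and none of its own bonds changes as drawn. It stands on the atom next to C1, one of the two carbons that give up a bond. C5, the atom next to the other such carbon, C2, carries a hydrogen.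

How far a bond has come means the share that it has made of its change in Wiberg bond order between the path's two ends; energies are electronic, at B3LYP-D3(BJ)/def2-SVP, in the gas phase, counted from the minimum at the reactant end of the path. 36.4 kcal/mol up to the saddle point, -0.1 kcal/mol from end to end of the path. The saddle point has C1-C6 at 1.72 Å (bond order 0.67) and C2-O8 at 2.23 Å (bond order 0.27). At the saddle point the two breaking bonds have come 51% of their way on the mean; its class, 409 steps computed alike, has a median of 53%, with eight of ten from 50% to 56%: this step lies at the lower edge of that span, within a point of its end. These steps split at their median reaction energy, -0.4 kcal/mol: the half with the lower reaction energies has its saddle points at a median of 53%, the other half at 54%: within a point of each other: in this class the two halves do not part; this step is of the half with the higher reaction energies. Three classes computed alike, in the order of their median reaction energies, each with that median and with the median of how far the bonds have come at its saddle points: an allylboration of an aldehyde, 67 steps: -36.4 kcal/mol, 38%; a 1,3-dipolar cycloaddition of a nitrone to an alkene, 415 steps: -20.9 kcal/mol, 39%; this step's class, 409 steps: -0.4 kcal/mol, 53%. Of every 100 steps of this step's class 0 have the bond in C1-C6's place further along at the saddle point, 100 the one in C2-O8's place, and in 0 the two are level or no call can be made; in this step C2-O8 is the further along. In this step's class the bonds have come within 3 points of the class's median in eight of ten or more of the steps: so much to allow for on a next step of the class.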